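`C[C:8]1=[C:5](F)[CH2:4][CH:7]=[CH:11][CH2:9]1`

Fluorine on C5 and a methyl group on C8 are the groups next to the reacting atoms in `C[C:8]1=[C:5](F)[CH2:4][CH:7]=[CH:11][CH2:9]1>>C[c:8]1[c:5](F)[cH:4][cH:7][cH:11][cH:9]1.[H][H]`. As drawn, from left to right, this step is a loss of dihydrogen from a cyclohexa-1,4-diene to an arene. The reactant is one six-membered carbocycle with two ring double bonds. These are C5-C8, which carries both substituents, and C7-C11, which carries only hydrogens. C4, the methylene carbon beside the fluorine-bearing C5, holds H4 and one further hydrogen; C9, the methylene carbon beside the methyl-bearing C8, holds H9 and one further hydrogen. The product side has two separate molecules: a benzene ring bearing fluorine and methyl, and dihydrogen. The new bond is H4-H9, between hydrogens from two different carbons. The bonds lost are C4-H4 and C9-H9, and C4 and C9 each end with one hydrogen. C4-C5, C4-C7, C8-C9 and C9-C11, single in the reactant, and C5-C8 and C7-C11, double there, are drawn as arene ring bonds in the product. The comparison is of electronic energies in the gas phase; the geometries come from B3LYP-D3(BJ)/def2-SVP and stay the same at both levels; each reaction energy is taken between the separate, relaxed molecules of the two sides. This step's reaction energy is 0.1 kcal/mol at B3LYP-D3(BJ)/def2-SVP and 2.9 kcal/mol at ωB97M-V/def2-TZVP, a shift of +2.8 kcal/mol. Among the 117 steps counted for this class, the shift has a median of +2.7 kcal/mol, eight of ten from +2.3 kcal/mol to +3.5 kcal/mol; this step is among those counted and lies inside that span. Given a further step of the class, add 2.7 kcal/mol to its reaction energy at B3LYP-D3(BJ)/def2-SVP to estimate the one at ωB97M-V/def2-TZVP, usually to within 0.8 kcal/mol, as far as that span reaches from the median; that margin is on the change of level alone. Worked on this step, 0.1 kcal/mol plus 2.7 kcal/mol makes 2.8 kcal/mol; the calculation at ωB97M-V/def2-TZVP has 2.9 kcal/mol; the difference, 0.1 kcal/mol, is inside the margin.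

How often such an estimate holds was counted on some computed cases of the class; for further cases it may hold less often.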